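What happens to the bonds in this step, and how high is its barrier in the calculation? In `CC(C)(C)/[N:1]=[C:4](\C)[N-:5][N+:7]#[C:9]C>>CC(C)(C)[n:1]1[c:9](C)[n:7][n:5][c:4]1C`, a tert-butyl group sits on N1, and one methyl group sits on each of C4 and C9. The step drawn here, read from left to right, is a ring closure of an N-imidoyl nitrile imine to a 4H-1,2,4-triazole. The reactant is an open chain of five atoms with N1 and C9 at its ends. N1 is doubly bonded to C4, and C4 is singly bonded to N5. N5 bears the formal negative charge and is bonded to N7, which bears the formal positive charge and is triply bonded to C9. In the step, C9-N1 forms and closes a five-membered ring. C4-N1 drops to a single bond, N5-C4 rises to a double bond, and C9-N7 drops to a double bond. In the neutral product, N1 bears the tert-butyl group and is bonded to both C4 and C9, and N5 and N7 carry no formal charge. Geometries from B3LYP-D3(BJ)/def2-SVP; on them electronic energies in the gas phase, barriers from the reactant at its lowest located minimum. -0.9 kcal/mol: by so much this step's barrier moves from B3LYP-D3(BJ)/def2-SVP, 3.9 kcal/mol, to ωB97M-V/def2-TZVP, 3.0 kcal/mol. The median move among 65 steps of its class computed alike is -1.1 kcal/mol; between -1.8 kcal/mol and -0.8 kcal/mol fall eight of ten moves: this step lies inside that span. For a next step computed alike, put the ωB97M-V/def2-TZVP barrier at the B3LYP-D3(BJ)/def2-SVP barrier plus the class's median, allowance 0.7 kcal/mol: among the steps counted the allowance covered eight of ten or more. Left as it stands, this step's 3.9 kcal/mol at B3LYP-D3(BJ)/def2-SVP lies 0.9 kcal/mol from its barrier at ωB97M-V/def2-TZVP; the median puts the sum at 2.8 kcal/mol, a distance of 0.2 kcal/mol: within the allowance. This step is one of the 65 steps counted.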